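The forecaster could see the structures and the bonds that change, and it knew the level and the medium of the calculation. Every number of that calculation stayed hidden from it. The reaction as drawn is `O[CH:4]([OH:1])[OH:7].C=C[CH:3]=[CH2:8]>>O[CH:4]=[O:1].C=C[CH2:3][CH2:8][OH:7]`. Partner A is `O[CH:4]([OH:1])[OH:7]`, which bears O1, C4, O7 and H1, and partner B is `C=C[CH:3]=[CH2:8]`, which bears C3 and C8.

What has to happen? In partner A, C4 carries three oxygens, among them O1 and O7, and O1 bears H1. In partner B, C3 and C8 are joined by a double bond at the end of the chain. Two bonds form, C3-H1 and O7-C8, and two break, O1-H1 and C4-O7. C4-O1 rises to a double bond and C8-C3 drops to a single bond. At the transition state, C3, C8, O7, C4, O1 and H1 make up a ring of six atoms.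

How hard should this be? The forecaster reasoned that a carbon-oxygen bond must break with no help from acid or base. It reasoned that a new carbon-oxygen bond must form at an alkene end that nothing activates. The forecaster expected these two demands to set the barrier, even with a loop of six atoms and an easy hydrogen transfer.

What should the transition state look like? The forecaster expected both carbon-oxygen bonds to be stretched there. It expected C4-O7 to be somewhat shorter than O7-C8, since it pictured O7 being pulled away by developing carbonyl character. It pictured the bonds as partly broken and partly formed, and it concluded that the transition state would lie in the middle of the path.

Now the lengths. For the forming carbon-oxygen bond, the calculation has an O7-C8 distance of 1.41 Å at the product end of the path and an O7-C8 distance of 1.74 Å at the transition state. The forecast of 2.05 Å for O7-C8 came out 0.31 Å too long.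

The breaking bond at C4 shows a C4-O7 distance of 1.39 Å at the reactant end of the path and a C4-O7 distance of 1.66 Å at the transition state. The forecast of 1.95 Å for C4-O7 came out 0.29 Å too long.

Around H1, the optimised structure has an O1-H1 distance of 1.18 Å and a C3-H1 distance of 1.46 Å.

How far have the bonds come? The bond orders are of Wiberg's kind, in the IAO basis and the charges are IAO charges, at B3LYP-D3(BJ)/def2-SVP. Along the path the bonds change in one stage. The bond order of C3-H1 at the transition state, 0.37, is smaller than that of O7-C8, 0.58, and the bond order of O1-H1 at the transition state, 0.47, is smaller than that of C4-O7, 0.59. For the forming bonds, O7-C8 has covered 59% of the way to its product bond order at the transition state and C3-H1 has covered 40% of the way to its product bond order. For the breaking bonds, O1-H1 has covered 43% of the way to its product bond order and C4-O7 has covered 40% of the way to its product bond order. The four forming and breaking bonds have made 45% of their change in bond order on average, with a synchronicity of 0.90 at the transition state. The blind forecast that the transition state would be central holds: this is a central transition state.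

Next come the charges on the two carbons of the old double bond. The calculation sets a charge of -0.27 e on C8 at the reactant end of the path beside a charge of -0.06 e on C8 at the transition state. For the other carbon, the pair is a charge of -0.14 e on C3 at the reactant end of the path and a charge of -0.38 e on C3 at the transition state.

What does all this cost in energy? Barriers are counted from the complex of the two partners; unless something else is named they are given in electronic energy, in the gas phase, at M06-2X/def2-TZVP//B3LYP-D3(BJ)/def2-SVP. The step as a whole comes with a -12.9 kcal/mol reaction energy in electronic energy between the minima at the two ends of the path at M06-2X/def2-TZVP//B3LYP-D3(BJ)/def2-SVP in the gas phase.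

Reshaping the partners has its price. The electronic distortion energy of partner B at B3LYP-D3(BJ)/def2-SVP in the gas phase, 24.1 kcal/mol, is smaller than that of partner A, 36.0 kcal/mol. Against that stands an electronic interaction energy of -19.9 kcal/mol between the two distorted partners at the transition state at B3LYP-D3(BJ)/def2-SVP in the gas phase. The 36.0 kcal/mol of electronic energy to distort partner A, the 24.1 kcal/mol of electronic energy to distort partner B and the electronic interaction energy of -19.9 kcal/mol between them add up to the barrier of 40.2 kcal/mol in electronic energy above the separated molecules at B3LYP-D3(BJ)/def2-SVP in the gas phase.

The climb of the step comes out as a 51.6 kcal/mol barrier in electronic energy above the complex of the two partners at M06-2X/def2-TZVP//B3LYP-D3(BJ)/def2-SVP in the gas phase. The blind forecast of 42.0 kcal/mol for the barrier in electronic energy above the complex of the two partners at M06-2X/def2-TZVP//B3LYP-D3(BJ)/def2-SVP in the gas phase came out 9.6 kcal/mol too low.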